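Let us put the 3-furyl member on the board: `CO[c:3]1[cH:9][cH:5]o[cH:6]1.c1cc(C[CH:4]=[O:8])co1>>CO[C:3]1=[CH:9][C@H:5]2O[C@@H:6]1[O:8][C@@H:4]2Cc1ccoc1`. The furan ring `CO[c:3]1[cH:9][cH:5]o[cH:6]1` carries its methoxy group on C3, and C3 stands next to C6. Two bonds form, C5-C4 and C6-O8. We also see C4-O8 drop to a single bond. In the ring, C9-C3 rises to a double bond, while C5-C9 and C3-C6 drop to single bonds.

Now we turn to the aldehyde, where the two members part. In `[O:8]=[CH:4]Cc1ccoc1` the carbon beside C4 bears a 3-furyl ring, and in `[O:8]=[CH:4]CF` the same carbon bears a fluorine. The changed group stands on that carbon, next to C4, and that carbon gains no bond.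

The forecaster reasoned that fluorine would pull density out of the carbonyl and make C4 a better electrophile toward C5. It reasoned that the 3-furyl ring would bring no such pull and would need more room at the approach. The forecaster expected the fluoro member to have the lower barrier, and it guessed a definite gap between the two.

What follows is electronic energy at ωB97M-V/def2-TZVP on geometries from B3LYP-D3(BJ)/def2-SVP in the gas phase, with each barrier counted from the separated molecules, wherever nothing else is named. The blind forecast that the fluoro member would have the lower barrier holds: the barrier in electronic energy above the separated molecules at ωB97M-V/def2-TZVP//B3LYP-D3(BJ)/def2-SVP in the gas phase for the 3-furyl member, 23.9 kcal/mol, is higher than that for the fluoro member, 20.9 kcal/mol. On the size of the gap, the blind forecast of 2.5 kcal/mol for the gap by which the fluoro member would lie below the other, both barriers taken in electronic energy above the separated molecules at ωB97M-V/def2-TZVP//B3LYP-D3(BJ)/def2-SVP in the gas phase, came out 0.5 kcal/mol too small, which counts as a hit. In the calculation itself, the barrier in electronic energy above the separated molecules at ωB97M-V/def2-TZVP//B3LYP-D3(BJ)/def2-SVP in the gas phase of the 3-furyl member lies 3.0 kcal/mol above that of the fluoro member.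

Now we look at each transition state. The group stands beside C4. The bond we ask about is C5-C4, and then C6-O8. Bond orders are Wiberg bond orders in the IAO basis, at B3LYP-D3(BJ)/def2-SVP. At the transition state of the 3-furyl member, C5-C4 is further along than C6-O8. Turning to the fluoro member, at the transition state of the fluoro member, C6-O8 is less advanced than C5-C4. Now we write both members on one line: the two members are about the same in the C5-C4 distance, the C6-O8 distance, the mean share of their change in bond order that the two forming bonds have made and the synchronicity, all at the transition state. The transition state is central in both members.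

At the end of the path we draw the bicyclic product, `COC1=C[C@H]2O[C@@H]1O[C@@H]2Cc1ccoc1` for the 3-furyl member and `COC1=C[C@@H]2O[C@H]1O[C@H]2CF` for the fluoro member. Between the two ends of the step, the reaction energy in electronic energy between the separate, relaxed molecules of the two sides at ωB97M-V/def2-TZVP//B3LYP-D3(BJ)/def2-SVP in the gas phase for the 3-furyl member, -5.4 kcal/mol, is higher than that for the fluoro member, -7.5 kcal/mol. Back on the level of the geometries, the barrier in electronic energy above the separated molecules at B3LYP-D3(BJ)/def2-SVP in the gas phase for the fluoro member, 18.1 kcal/mol, is lower than that for the 3-furyl member, 21.8 kcal/mol.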